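Copy these two lines down before anything else. Here is the first reaction, `N/C=N\[C:6](=[CH2:10])[NH:8][OH:3]>>NC=[N+]=[C:6]([CH3:10])[NH:8][O-:3]`, and here is the second reaction, `N/[CH:5]=[CH:11]/[CH:12]=[C:9]=O>>N[C@@H:5]1[C:9](=O)[CH:12]=[CH:11]1`. They share no molecule, and you will take them one at a time.

Start with the first reaction. What goes in? One open-chain molecule, `N/C=N\[C:6](=[CH2:10])[NH:8][OH:3]`. Its centre is the carbon C6. C6 carries three things: a terminal methylene carbon, C10, by a double bond; the nitrogen N8, which bears a hydrogen and the hydroxyl oxygen O3; and an unlabelled nitrogen that is doubly bonded to another carbon, which in turn bears an amino group. The hydroxyl hydrogen is H3. Which bonds change? O3-H3 breaks and C10-H3 forms: the hydrogen leaves the oxygen and arrives on the methylene carbon. C6-C10 drops to a single bond. What do you have at the end? In `NC=[N+]=[C:6]([CH3:10])[NH:8][O-:3]` C10 is a methyl carbon, O3 has no hydrogen and carries a negative formal charge, and the unlabelled nitrogen next to C6 is drawn with a double bond on either side and a positive formal charge. No atom has left and none has come in. The product is an isomer of the starting molecule, with two formal charges that the starting molecule lacks.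

How high is the barrier to this hydrogen move? Two conventions come ahead of the numbers. Each barrier is counted from the minimum at the reactant end of the path; all stand at ωB97M-V/def2-TZVP on geometries from B3LYP-D3(BJ)/def2-SVP in the gas phase. Zero-point and thermal terms come from the frequencies at B3LYP-D3(BJ)/def2-SVP, at 298.15 K. For the first reaction, in kcal/mol: 25.3 in electronic energy, 22.3 with zero-point energy, 22.0 as an enthalpy, 22.5 as a free energy (harmonic, 1 atm), 22.5 as a free energy (low modes after Grimme, 1 M).

Now the second reaction. What goes in? Again one open chain, `N/[CH:5]=[CH:11]/[CH:12]=[C:9]=O`. Read it from the left: an amino group on C5, a double bond from C5 to C11, a single bond from C11 to C12, then a double bond from C12 to C9, and C9 is doubly bonded to an oxygen too. That end of the chain, with two double bonds meeting at C9, is a ketene. Which bonds change? C5-C9 forms, and with it the two ends of the chain are joined. C5-C11 drops to a single bond, C12-C11 rises to a double bond, and C12-C9 drops to a single bond. Does any bond break? None is cut outright here. The product, `N[C@@H:5]1[C:9](=O)[CH:12]=[CH:11]1`, is a ring of four carbon atoms. It holds a carbonyl group at C9, a ring double bond between C12 and C11, and the amino group on C5, which is now a stereocentre with four different neighbours. At the saddle point the reacting atoms form a ring of four atoms. How high is the barrier to this ring closure? From electronic energy to free energy, the second reaction's barrier in kcal/mol reads 27.8, 27.4 (zero-point energy added), 26.8 (enthalpy), 28.5 (free energy, harmonic, 1 atm), 28.2 (free energy, low modes after Grimme, 1 M).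

Put the two side by side. On the atoms involved, one or more of the bonds that form or break in the first reaction end at a hydrogen atom, in the second reaction none does; both start from one molecule and end as one. Now read the drawings once again for yourself. Where are the two alike? Each starts from an open chain, each chain has an amino group on a doubly bonded carbon at one end, and each product has the same atoms as its starting molecule. Where do they part? The first reaction moves an atom from one place in the chain to another and leaves the chain open; the second reaction moves no atom along the chain and joins the ends into a ring. The first reaction ends with a positive and a negative formal charge that its starting molecule does not show; the second reaction is drawn without formal charges on both sides. The first molecule holds three nitrogen atoms and one oxygen, the second one nitrogen and one oxygen. Keep all of these in mind; the hydrogen is one item on a list of several.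

What does zero-point energy do to each barrier? In the calculation, zero-point energy shifts the first reaction's barrier by -3.0 kcal/mol and the second reaction's by -0.4 kcal/mol; 2.6 kcal/mol lies between the two steps, and the lower one is the first reaction's. And the step that brings in the free energy? Going from enthalpy to free energy (harmonic, 1 atm) moves the second reaction's barrier by +1.7 kcal/mol and the first reaction's by +0.5 kcal/mol: the second reaction's step is the higher by 1.2 kcal/mol. Where do the two zero-point steps stand among other computed reactions of their kinds? For the hydrogen transfer, the first reaction's zero-point step, -3.0 kcal/mol, lies between the first and the last tenth of the 2,900 computed reactions from one molecule with a hydrogen among the atoms whose bonds form or break: median -3.7 kcal/mol, first and last tenth -5.5 kcal/mol and -2.6 kcal/mol. For the ring closure, -0.4 kcal/mol is the second reaction's zero-point step; the 4,051 computed reactions from one molecule with no hydrogen among the atoms whose bonds form or break have a median of -1.8 kcal/mol, with the first tenth at -3.3 kcal/mol and the last at -0.8 kcal/mol: it lies above the last. What of the standard state? A move of the standard state from 1 atm to 1 M changes neither free-energy barrier: one species goes in and one saddle point comes out in each reaction. Which barrier stands above the other, and by what gap? The computed answer is that the second reaction's barrier is the higher in both: by 2.5 kcal/mol in electronic energy and by 5.7 kcal/mol in free energy (low modes after Grimme, 1 M), a gap wider by 3.2 kcal/mol. How common is this ordering of the zero-point steps among such pairs? As in 81 of 100 pairs of this kind, the reaction with a hydrogen among the atoms whose bonds form or break has the lower zero-point step.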